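The bonds to track in `CC(C)CC[S@@H+:7][Si-:6](C)C>>CC(C)CC[S:7][SiH:6](C)C` are Si6-H7, which forms, and S7-H7, which breaks. The step drawn here, read from left to right, is a shift of a hydrogen from sulfur to silicon in the Lewis adduct of a silylene with a single thiol molecule, the second half of the insertion into the S-H bond, computed in the gas phase.

In the reactant S7 carries a formal positive charge and bears three groups: H7, Si6 and a branched chain of five carbons, in which two methylene groups lead from S7 to a carbon with two methyl groups. Si6 carries a formal negative charge and bears two methyl groups besides S7, and no hydrogen. In the product both formal charges are gone: H7 is new on Si6, which now has four substituents, the two methyl groups, the former H7 and S7, and S7 bears two, Si6 and the chain.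

Gas phase, electronic energies, barriers from the reactant at its lowest located minimum; the geometries come from B3LYP-D3(BJ)/def2-SVP. Between B3LYP-D3(BJ)/def2-SVP and ωB97M-V/def2-TZVP this step's barrier moves by +3.3 kcal/mol: from 10.5 kcal/mol to 13.8 kcal/mol. The median move among 141 steps of its class computed alike is +3.7 kcal/mol; eight of ten are found in the span from +2.9 kcal/mol to +4.8 kcal/mol: this step lies inside that span. On a next step computed alike the B3LYP-D3(BJ)/def2-SVP barrier and the class's median together estimate the barrier that ωB97M-V/def2-TZVP would give, allowance 1.1 kcal/mol: it held in eight of ten or more of these steps. With nothing added this step's barriers at B3LYP-D3(BJ)/def2-SVP and at ωB97M-V/def2-TZVP lie 3.3 kcal/mol apart; counting the median in, the sum is 14.2 kcal/mol, the distance 0.4 kcal/mol: within the allowance. This step belongs to the 141 steps counted.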